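`C[Si:9](C)(C)[C@@H:7]1[CH:1]=[CH:3][CH:6]=[C:2]1F>>C[Si:9](C)(C)[C@H:1]1[CH:7]=[C:2](F)[CH:6]=[CH:3]1`

`C[Si:9](C)(C)[C@@H:7]1[CH:1]=[CH:3][CH:6]=[C:2]1Cl>>C[Si:9](C)(C)[C@H:1]1[CH:7]=[C:2](Cl)[CH:6]=[CH:3]1`

Taken from left to right as drawn, each of the two reactions is a [1,5]-sigmatropic shift of a silyl group around a cyclopentadiene ring.

The single change between the two reactions is the halogen on C2: the fluoro member carries fluorine there and the chloro member carries chlorine. On the left-hand side of each reaction stands a cyclopentadiene ring of five carbons, with a trimethylsilyl group on the saturated ring carbon C7. On the right-hand side stands an isomer in which that group sits on C1, now the saturated ring carbon. The right-hand side has the new bond Si9-C1, and Si9-C7 is lost. Within the ring, C7-C2 and C3-C6 rise to double bonds, and C1-C3 and C6-C2 drop to single bonds. The halogen is on neither of the two carbons that exchange the silicon. On the left-hand side, its carbon C2 is bonded directly to C7, which holds the silicon, and C1 lies two bonds from C2. On the right-hand side, C2 is bonded to C7, which no longer holds the silicon, and the silicon-bearing C1 lies two bonds from C2. C2 is itself an end of both C7-C2 and C6-C2.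

Gas phase and electronic energy are common to the four reaction energies; the four numbers rest on the structures optimised at B3LYP-D3(BJ)/def2-SVP; reaction energies are ranked with their signs, the more negative being the lower, and not ranked at 1.0 kcal/mol or less apart; one definition serves both members: right-hand side less left-hand side, taken between the reactant and the product, each at its lowest located minimum.

The fluoro member's reaction energy at B3LYP/def2-SVP amounts to 0.2 kcal/mol, the chloro member's to 0.3 kcal/mol, 0.1 kcal/mol from each other: no lower member is named.

For the reaction energy at B3LYP-D3(BJ)/def2-SVP the calculation returns 0.3 kcal/mol for the fluoro member and 1.4 kcal/mol for the chloro member: the fluoro member is lower in reaction energy by 1.1 kcal/mol.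

Run the chloro member's reaction forwards and the fluoro member's backwards, on paper: the energy of that exchange is the chloro member's reaction energy less the fluoro member's.

From B3LYP/def2-SVP to B3LYP-D3(BJ)/def2-SVP, +0.1 kcal/mol is the shift of the fluoro member's reaction energy and +1.1 kcal/mol that of the chloro member's; the difference was +0.1 kcal/mol and becomes +1.1 kcal/mol: a change of 1.0 kcal/mol.

The count for this class covers 132 pairs built from 107 reactions: this change of level shifts a reaction energy by 1.1 kcal/mol and the difference within a pair by 0.5 kcal/mol, median sizes; in eight pairs out of ten the difference changes by at most 0.9 kcal/mol; of 94 pairs with a lower member at B3LYP/def2-SVP, that member is still the lower at B3LYP-D3(BJ)/def2-SVP in 90, the other one in none, and the call is too close in 4; this pair is one of the pairs counted for the class.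

Given a further pair from this class, no correction is applied: the difference at B3LYP/def2-SVP is taken over at B3LYP-D3(BJ)/def2-SVP, and eight times out of ten that misses by 0.9 kcal/mol or less; the ranking is kept in 90 of 94 ranked pairs; for a single reaction energy the median shift is 1.1 kcal/mol: at least twice a difference's 0.5 kcal/mol; the 0.9 kcal/mol reflects how the differences scatter, not how accurate either level is.

This pair: a change of 1.0 kcal/mol in the difference, outside the 0.9 kcal/mol that covers eight pairs in ten; and a ranking is possible at B3LYP-D3(BJ)/def2-SVP (the fluoro member lower) but not at B3LYP/def2-SVP.

How often such an estimate holds was counted on some computed cases of the class; for further cases it may hold less often.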